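`CC(=O)[CH:9]=[N+:7]=[N-:2].C[C:5](C1OCCO1)=[CH2:8]`

Take nothing on trust, not even the ring. The reacting atoms form a ring of five: C9, N7, N2, C8 and C5. Count them against the drawing: `CC(=O)[CH:9]=[N+:7]=[N-:2].C[C:5](C1OCCO1)=[CH2:8]>>CC(=O)[C@@H:9]1[N:7]=[N:2][CH2:8][C@:5]1(C)C1OCCO1`. As drawn, from left to right, this step is a 1,3-dipolar cycloaddition of a diazo compound to an alkene.

Now check who is bonded to whom. In the first molecule, C9 carries a hydrogen and a carbonyl group that bears a methyl group. A double bond joins C9 to N7, and N7 is bonded in turn to the terminal atom N2. The positive formal charge stands on N7, the negative one on N2. In the second molecule, C5 carries a methyl group and a ring with two oxygen atoms, and a double bond joins it to the methylene end C8.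

The drawing itself names the changes it demands. Two bonds form: C9-C5 and N2-C8. C9-N7 drops to a single bond, and so does C5-C8. N7 and N2 are drawn with a double bond on both sides of the arrow. Both formal charges are gone from the product as drawn, and C5 keeps its methyl group and its oxygen ring.

Heights and distances lie beyond the drawing. Their terms need stating: the setting, unless another is named: electronic energy, B3LYP-D3(BJ)/def2-SVP, the gas phase, with a barrier measured from the complex of the two partners. Likewise, the bond orders are of Wiberg's kind, in the IAO basis and the charges are IAO charges.

What do C9-C5 and N2-C8 measure at the opening point? 4% of the way along the stretch of the path in which the bonds change, the electronic energy at B3LYP-D3(BJ)/def2-SVP in the gas phase lies 12.3 kcal/mol above the complex of the two partners; C9-C5 measures 2.68 Å (bond order 0.05), N2-C8 measures 2.52 Å (0.06).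

The path has a single stage. Where does the transition state lie? The transition state comes at 43% of the stretch of the path in which the bonds change. How high does it stand? The calculation gives a barrier that comes to 22.4 kcal/mol above the complex of the two partners, in electronic energy at B3LYP-D3(BJ)/def2-SVP in the gas phase. Beside it stands a barrier that comes to 25.5 kcal/mol above the complex of the two partners, in electronic energy at ωB97M-V/def2-TZVP//B3LYP-D3(BJ)/def2-SVP in the gas phase. How far have the two new bonds come there? At the transition state the two forming bonds stand, on average, at 36% of their change in bond order; under 40% counts as early and over 60% as late, so it is early; the per cent of the stretch measures something else, the place on the way.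

A sceptic checks the atoms once more. What do C9-C5 and N2-C8 measure at the next point? 50% of the way along the stretch of the path in which the bonds change, the electronic energy at B3LYP-D3(BJ)/def2-SVP in the gas phase lies 21.8 kcal/mol above the complex of the two partners; C9-C5 measures 2.21 Å (bond order 0.42), N2-C8 measures 2.06 Å (0.48). Take care: the path goes on beyond the point at 50% of that stretch: the energy there is still 41.8 kcal/mol above the minimum at the product end of the path. The calculation assigns the step a reaction energy that comes to -20.0 kcal/mol between the minima at the two ends of the path, in electronic energy at B3LYP-D3(BJ)/def2-SVP in the gas phase. On the same geometries the more reliable ωB97M-V/def2-TZVP gives this step a reaction energy of -27.2 kcal/mol.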